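Which bonds have to be made and broken in `C[Se@:3](=[O:6])[CH2:8][CH2:2]c1ccncc1>>C[Se:3][OH:6].c1cc([CH:2]=[CH2:8])ccn1`?

The step drawn here, read from left to right, is a selenoxide syn elimination.

H2-O6 forms, H2-C2 breaks and C8-Se3 breaks.

What sits at the reacting atoms of the reactant, `C[Se@:3](=[O:6])[CH2:8][CH2:2]c1ccncc1`? Se3 carries a methyl group, the doubly bonded oxygen O6 and the methylene carbon C8, and it is drawn as a stereocentre. C8 is joined to C2, a second methylene carbon, and H2 is one of the two hydrogens on C2. C2 stands on a pyridine ring, a six-membered ring with one nitrogen, at the ring carbon opposite that nitrogen.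

What is new in the products? Two molecules leave the step. In `[CH2:8]=[CH:2]c1ccncc1`, C2-C8 rises to a double bond, and C8 is now a methylene end with two hydrogens. In `C[Se:3][OH:6]`, Se3 bears the methyl group and a single bond to O6, and O6 now bears the former H2.

Electronic energies in the gas phase, barriers from the reactant at its lowest located minimum; both levels on geometries from B3LYP-D3(BJ)/def2-SVP.

+0.9 kcal/mol: by so much this step's barrier moves from B3LYP/def2-SVP, 16.4 kcal/mol, to B3LYP-D3(BJ)/def2-SVP, 17.3 kcal/mol.

The 67 steps of its class computed alike show +0.7 kcal/mol in the median for that change, eight of ten between +0.1 kcal/mol and +1.1 kcal/mol: this step lies inside that span.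

For a next step computed alike expect the barrier at B3LYP-D3(BJ)/def2-SVP within 0.6 kcal/mol of its barrier at B3LYP/def2-SVP plus the class's median: the sum lay that near in eight of ten or more of the steps counted.

Taken as it is, this step's barrier at B3LYP/def2-SVP misses the one at B3LYP-D3(BJ)/def2-SVP by 0.9 kcal/mol; with the median added the sum reads 17.1 kcal/mol and misses by 0.2 kcal/mol: within the allowance.

This step is itself among the 67 steps counted.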